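Which bonds change, and between which labelled atoms, in the step `O=[C:9]([CH:4]=[N+:1]=[N-:7])[CH2:5]C1CC1>>[N:7]#[N:1].O=[C:9]=[CH:4][CH2:5]C1CC1`? As drawn, from left to right, this step is a Wolff rearrangement. C5-C4 forms, while C5-C9 and C4-N1 break, all in the same step: one bond forms and two break. C9-C4 rises to a double bond, and N1-N7, drawn as a double bond in the reactant, becomes the triple bond of dinitrogen.

The reactant `[N-:7]=[N+:1]=[CH:4][C:9](=O)[CH2:5]C1CC1` is a diazo ketone built on an open chain of three carbons. C9 is the carbonyl carbon: it bears the oxygen and is bonded to C4 and to C5. C4 is the diazo carbon: it carries one hydrogen and is bonded to N1. N1 bears the formal positive charge, and N7, the terminal nitrogen, bears the formal negative charge. C5 is a methylene carbon with two hydrogens, and it links C9 to a cyclopropyl group, a ring of three carbons attached through one ring carbon. None of the ring bonds stands among the bonds that change, and C5 keeps the ring in the product. The oxygen also stays on C9.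

Two molecules come out of the step. One is dinitrogen, `[N:7]#[N:1]`, made up of N1 and N7 and free of formal charge. The other is the ketene `O=[C:9]=[CH:4][CH2:5]C1CC1`, which is also neutral. What is new in it is the oxygen-carbon-carbon chain of two double bonds: C9 bears the oxygen and C4 and nothing else, and C4 bears the methylene carbon C5 where the diazo nitrogen stood.

On geometries from B3LYP-D3(BJ)/def2-SVP throughout: electronic energies in the gas phase, with barriers from the reactant at its lowest located minimum. This step's barrier reads 43.2 kcal/mol at B3LYP-D3(BJ)/def2-SVP and 33.2 kcal/mol at ωB97M-V/def2-TZVP, a move by -10.0 kcal/mol. Its class, 97 steps computed alike, has a median of -10.2 kcal/mol for that change, with eight of ten from -11.1 kcal/mol to -8.2 kcal/mol: this step lies inside that span. For a next step of this class computed alike: add the class's median to the barrier at B3LYP-D3(BJ)/def2-SVP and allow for 2.0 kcal/mol: so near the sum came to the barrier at ωB97M-V/def2-TZVP in eight of ten or more of these steps. Tried on this step: 33.0 kcal/mol expected, 33.2 kcal/mol found at ωB97M-V/def2-TZVP: off by 0.2 kcal/mol, inside the allowance.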